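The groups at the reacting atoms can be read straight off the drawing of this step: `C=[C:5](C)[N+:9](=C)/C(N)=[C-:8]/C>>C=[C:5](C)/[C:8](C)=C(/N)[N:9]=C`. Sorted by what happens to the bonds, this step stands with steps that start from one molecule, from a public data set, recomputed alike, in which likewise a carbon-carbon bond forms and a carbon-nitrogen bond breaks. For the class it counts which bonds change and which of them share an atom, nothing else in the molecule; no member has more than 10 non-hydrogen atoms.

The reactant, `C=[C:5](C)[N+:9](=C)/C(N)=[C-:8]/C`, is an open chain, neutral overall, that carries two formal charges. N9 holds the plus charge. It has three neighbours: C5, a methylene carbon joined to it by a double bond, and the carbon that bears the amino group. C8 holds the minus charge. It carries a methyl group and is joined by a double bond to that same amino-bearing carbon. C5 is the middle carbon of an isopropenyl group, with a methyl group and a methylene end on it, and through C5 that group hangs on N9. Along the chain, C5 and C8 stand three bonds apart, with N9 and the amino-bearing carbon between them. Two bonds change in the step: C8-C5 forms and C5-N9 breaks. In the product, `C=[N:9]/C(N)=[C:8](/C)[C:5](=C)C`, the new carbon-carbon bond stands between two carbon-carbon double bonds. C8 now bears the isopropenyl group beside its methyl group, and N9 has two neighbours, as the nitrogen of an imine. Neither atom carries a formal charge.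

Gas phase, electronic energies, barriers from the minimum at the reactant end of the path; the geometries come from B3LYP-D3(BJ)/def2-SVP. This step's barrier reads 12.1 kcal/mol at M06-2X/def2-TZVP and 12.2 kcal/mol at ωB97M-V/def2-TZVP, a move by +0.1 kcal/mol. The class's own record, 155 steps computed alike: a median move of -0.4 kcal/mol, eight of ten from -1.3 kcal/mol to +1.2 kcal/mol: this step lies inside that span. The class's median move is small, -0.4 kcal/mol, so it is the allowance that counts; take the barrier at M06-2X/def2-TZVP of a next step computed alike and add the median of its class; the barrier at ωB97M-V/def2-TZVP should lie within 1.6 kcal/mol of that: the sum lay that near in eight of ten or more of the steps counted. Left as it stands, this step's 12.1 kcal/mol at M06-2X/def2-TZVP lies 0.1 kcal/mol from its barrier at ωB97M-V/def2-TZVP; with the median added the sum reads 11.7 kcal/mol and misses by 0.5 kcal/mol: within the allowance; here the barrier at M06-2X/def2-TZVP taken as it is lies nearer than the sum. The 155 steps counted include this step.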